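Bonds to make in `C/[N:2]=[N+:8](\C)[N-:6]C(=O)C(F)(F)F.C=CC[CH:4]=[CH2:7]>>C=CC[C@H:4]1[N:6](C(=O)C(F)(F)F)[N:8](C)[N:2](C)[CH2:7]1`: N2-C7 and N6-C4. As drawn, from left to right, this step is a 1,3-dipolar cycloaddition of an azimine to an alkene.

Two molecules stand on the left, one on the right. The azimine is an open chain of three nitrogens, in the sequence N2, N8, N6. N2 carries a methyl group and is double-bonded to N8. N8 carries the second methyl group and the formal positive charge, and it is single-bonded to N6. N6 carries the formal negative charge and a trifluoroacetyl group, which is a carbonyl carbon bearing a trifluoromethyl group. The partner is a diene: a chain of five carbons with a double bond at each end, the two double bonds separated by one methylene. The double bond that reacts is C7-C4. C7 is its terminal carbon, with two hydrogens. C4 has one hydrogen and the allyl group, which contains the other double bond.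

On the right, the two new bonds close a saturated ring of five atoms, three nitrogens in a row and two carbons. No bond is gone outright: N2-N8 drops to a single bond, and C7-C4 drops to a single bond. The product has no formal charges, and each of the three nitrogens has three single bonds. C4 is a stereocentre in the product, drawn as one configuration, with hydrogen, the allyl group, N6 and C7 as its four substituents.

A reaction energy is the difference between the separate, relaxed molecules of the two sides; only the level of the energy changes: the geometries are those of B3LYP-D3(BJ)/def2-SVP; the comparison is of electronic energies in the gas phase. The reaction energy of this step is -44.0 kcal/mol at M06-2X/def2-TZVP, -45.7 kcal/mol at ωB97M-V/def2-TZVP: the reaction energy shifts by -1.7 kcal/mol. For this class (232 counted steps), the same change of level shifts the reaction energy by -2.1 kcal/mol in the median, by -2.6 kcal/mol to -1.2 kcal/mol in eight of ten; this step, one of those counted, lies inside that span. Given a further step of the class, the reaction energy at ωB97M-V/def2-TZVP is estimated as the one at M06-2X/def2-TZVP less 2.1 kcal/mol, give or take 0.9 kcal/mol, as far as that span reaches from the median; the margin is on the shift between the two levels alone, not on how accurate either level is. This step by the rule: -44.0 kcal/mol less 2.1 kcal/mol comes to -46.1 kcal/mol, where ωB97M-V/def2-TZVP gives -45.7 kcal/mol, 0.4 kcal/mol away, inside the margin.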